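Reading this one straight off the drawing: `C[C:7]#[N+:3][S-:2].C[C:1]1=[CH:5]CCC1=O>>C[C:7]1=[N:3][S:2][C@@:1]2(C)C(=O)CC[C@@H:5]12`. As drawn, from left to right, this step is a 1,3-dipolar cycloaddition of a nitrile sulfide to an alkene.

The nitrile sulfide `C[C:7]#[N+:3][S-:2]` is a chain of three atoms with a methyl group at one end. C7 carries that methyl group and is drawn with a triple bond to N3. N3 carries the formal plus charge and is bonded to S2, which carries the formal minus charge and has nothing on it beyond N3. The alkene `C[C:1]1=[CH:5]CCC1=O` is a cyclopentenone, a five-membered carbocycle holding a ketone carbonyl. Its double bond is C1-C5. C1 carries a methyl group and is bonded directly to the carbonyl carbon, so it has no hydrogen. C5 carries one hydrogen and a ring methylene group, and a second methylene links that one to the carbonyl carbon.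

The two ends of the chain meet the two ends of the double bond. C7-C5 forms, joining the methyl-bearing carbon of the nitrile sulfide to the hydrogen-bearing alkene carbon. S2-C1 forms, joining the sulfur to the alkene carbon that carries the methyl group and stands next to the carbonyl. Two bonds form and nothing breaks. C5-C1 drops to a single bond. C7-N3 goes from triple to double as drawn, and the formal charges on N3 and S2 are gone in the drawn product.

The product `C[C:7]1=[N:3][S:2][C@@:1]2(C)C(=O)CC[C@@H:5]12` has a new five-membered ring containing sulfur and nitrogen, fused to the cyclopentanone at the bond shared by the two former alkene carbons. C1 now bears sulfur, its methyl group, the carbonyl carbon and C5. C5 bears its hydrogen, C7, C1 and the ring methylene. C7 bears its methyl group, C5 and the double bond to N3.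

B3LYP-D3(BJ)/def2-SVP for energies, geometries and harmonic frequencies alike, ideal gases at 298.15 K and 1 atm each; in this class two molecules meet at the saddle point, and barriers count from the separated molecules. From electronic to Gibbs free energy a barrier adds three changes: zero-point energy, thermal enthalpy, and entropy times minus the temperature. In electronic energy 4.4 kcal/mol, in free energy 17.6 kcal/mol: this reaction's correction comes to +13.2 kcal/mol. Two molecules become one unit at the saddle point, so free motion turns into vibration: the entropy term alone comes to +12.7 kcal/mol. 491 reactions of the class are counted: their median correction is +13.3 kcal/mol, and four of five run from +12.2 kcal/mol to +14.8 kcal/mol; here it lies inside that range. A margin of 1.5 kcal/mol around the electronic barrier plus 13.3 kcal/mol took in at least four in five of these reactions: keep it for a further reaction. For this reaction the sum is 17.7 kcal/mol, the computed barrier 17.6 kcal/mol: a gap of 0.1 kcal/mol, inside the margin.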